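The forecaster saw two drawn structures, the list of bonds that change, the level of theory and the medium, and no number from any calculation. The drawing is quickly read. In `C[S-:4].[CH3:5][F:8]>>C[S:4][CH3:5].[F-:8]` an anionic sulfur, S4, carries one methyl group, and the carbon C5 carries three hydrogens and the fluorine F8. The bond S4-C5 forms and the bond C5-F8 breaks, giving a thioether and a free fluoride ion. For what comes below the two molecules need names: partner A is `C[S-:4]`, which bears S4, and partner B is `[CH3:5][F:8]`, which bears C5 and F8.

From the structures one would expect a substitution in a single motion, with the sulfur approaching the carbon from the side opposite the fluorine. The forecaster reasoned that a soft, polarizable sulfur anion should attack an open methyl carbon readily, and that it could hold a partial bond at a long distance. The forecaster judged fluoride to be a reluctant leaving group, since it thought the carbon-fluorine bond short and strong and the departing anion small. It reasoned that the polar medium should stabilise the concentrated charges of the separate ions more than the spread-out charge of the transition state, and that this should push the barrier up. The forecaster concluded that the carbon-fluorine bond would have to be stretched considerably while the sulfur would still stand at a long partial-bond distance. The forecaster argued that both bonds would be extended by a like fraction of their resting lengths, so it expected a transition state in the middle of the path.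

The geometry is the natural place to begin with the calculation. As to the course of the reaction, the path runs in one stage. The breaking bond starts from a C5-F8 distance of 1.41 Å at the reactant end of the path. In the optimised saddle point the same bond appears with a C5-F8 distance of 1.84 Å at the transition state. The forecast of 1.85 Å for C5-F8 is 0.01 Å longer than the calculated value and counts as a hit. The forming bond is judged against its end value, and the thioether has an S4-C5 distance of 1.82 Å at the product end of the path. The saddle point itself shows an S4-C5 distance of 2.48 Å at the transition state. On this contact, the forecast of 2.35 Å for S4-C5 is 0.13 Å shorter than the calculated value and counts as a hit.

Lengths of bonds to different elements are awkward to set side by side, and bond orders give a common scale. A convention is needed here: by bond order is meant the Wiberg bond order in the IAO basis, by charge the IAO charge, at B3LYP-D3(BJ)/ma-def2-SVP (with p functions on hydrogen). The computed saddle point carries a bond order of 0.47 for S4-C5 at the transition state and a bond order of 0.41 for C5-F8. Counted as progress, S4-C5 has made 46% of its change in bond order, and C5-F8 has made 52% of its change in bond order. For the pair, the two forming and breaking bonds have made 49% of their change in bond order on average, and the analysis assigns a synchronicity of 0.94 at the transition state. Regarding the place of the saddle point on the path, the blind forecast that the transition state would be central holds: the transition state is central.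

The charges tell where the negative charge sits on the way. Sulfur goes from -0.91 e on S4 at the reactant end of the path to -0.57 e on S4 at the transition state. Fluorine goes from -0.37 e on F8 at the reactant end of the path to -0.69 e on F8 at the transition state. Counted over whole molecules, partner A has given up 0.36 e of charge at the transition state. The frontier orbitals name the direction of this flow: the gap from the HOMO of partner A to the LUMO of partner B at B3LYP-D3(BJ)/ma-def2-SVP (with p functions on hydrogen), 5.4 eV, is smaller than the gap from the HOMO of partner B to the LUMO of partner A at B3LYP-D3(BJ)/ma-def2-SVP (with p functions on hydrogen), 10.3 eV.

What remains is the height of the saddle point, and this calls for a convention on energies: unless something else is named, an energy here is an electronic energy at ωB97M-V/def2-TZVP on geometries from B3LYP-D3(BJ)/ma-def2-SVP (with p functions on hydrogen) in a conductor-like polarizable continuum model of acetonitrile, and a barrier is counted from the separated molecules; the geometries were optimised in that medium too. The climb can be split into the cost of deforming each molecule and the interaction between the deformed molecules. In this splitting, the electronic distortion energy of partner A at B3LYP-D3(BJ)/ma-def2-SVP (with p functions on hydrogen) in a conductor-like polarizable continuum model of acetonitrile, 0.1 kcal/mol, is smaller than that of partner B, 29.1 kcal/mol. The balance is closed at the level of the geometries: the 0.1 kcal/mol of electronic energy to distort partner A, the 29.1 kcal/mol of electronic energy to distort partner B and the electronic interaction energy of -13.2 kcal/mol between them add up to the barrier of 16.0 kcal/mol in electronic energy above the separated molecules at B3LYP-D3(BJ)/ma-def2-SVP (with p functions on hydrogen) in a conductor-like polarizable continuum model of acetonitrile. Across the whole step the calculation finds a reaction energy of -12.5 kcal/mol in electronic energy between the separate, relaxed molecules of the two sides at ωB97M-V/def2-TZVP//B3LYP-D3(BJ)/ma-def2-SVP (with p functions on hydrogen) in a conductor-like polarizable continuum model of acetonitrile. The single-point energies on the same geometries yield a barrier of 20.3 kcal/mol in electronic energy above the separated molecules at ωB97M-V/def2-TZVP//B3LYP-D3(BJ)/ma-def2-SVP (with p functions on hydrogen) in a conductor-like polarizable continuum model of acetonitrile. The blind forecast of 22.0 kcal/mol for the barrier in electronic energy above the separated molecules at ωB97M-V/def2-TZVP//B3LYP-D3(BJ)/ma-def2-SVP (with p functions on hydrogen) in a conductor-like polarizable continuum model of acetonitrile lies 1.7 kcal/mol over the calculated value and counts as a hit.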